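`CC(=O)[N-:2][N+:9](C)=[CH2:7].COC(=O)[CH:3]=[CH2:4]`

Student: When this ylide-like dipole meets methyl acrylate, what happens to each bond on the way to the ring, and where does the energy peak?

Tutor: Begin with the bonds. C7-C4 forms and N2-C3 forms. These are the two new bonds of the product. Inside the partners, C7-N9 drops to a single bond and C4-C3 drops to a single bond. No bond is broken outright.

Now look at the structures. The one partner is `CC(=O)[N-:2][N+:9](C)=[CH2:7]`. Its methylene carbon C7 is doubly bonded to N9, which carries a methyl group and the formal positive charge. N9 is joined to N2, which carries the formal negative charge and the acetyl group. The other partner is `COC(=O)[CH:3]=[CH2:4]`. Here C4 is the unsubstituted methylene end of the alkene and C3 is the carbon that bears the ester group. Joining the ends gives `COC(=O)[C@@H:3]1[N:2](C(C)=O)[N:9](C)[CH2:7][CH2:4]1`, a saturated ring of five atoms in which the two nitrogen atoms are neighbours and the ester sits on the carbon next to the acylated nitrogen. The route treated here passes through the exo arrangement, with the ester carbonyl group s-cis to the reacting double bond beside it.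

That leaves three questions. How high is the barrier? Where along the path does the transition state lie? Do the two new bonds change together or one after the other?

We need conventions for what comes next. For the energies, the level is B3LYP-D3(BJ)/def2-SVP in the gas phase and the energies are given in electronic energy, unless something else is named; a barrier is counted from the complex of the two partners. For the bonds, by bond order is meant the Wiberg bond order in the IAO basis, by charge the IAO charge.

Walk the path from the reactant end and stop on the climb, with an eye on the two gaps between the partners: at 26% of the stretch of the path in which the bonds change the electronic energy at B3LYP-D3(BJ)/def2-SVP in the gas phase is 5.6 kcal/mol above the complex of the two partners, with C7-C4 at 2.30 Å (bond order 0.25), N2-C3 at 2.48 Å (0.15).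

The next thing to ask about is the top. On its position, the transition state comes at 36% of the stretch of the path in which the bonds change. The climb to it comes out as a barrier of 6.5 kcal/mol in electronic energy above the complex of the two partners at B3LYP-D3(BJ)/def2-SVP in the gas phase. Single-point energies on the same geometries yield a barrier of 10.9 kcal/mol in electronic energy above the complex of the two partners at ωB97M-V/def2-TZVP//B3LYP-D3(BJ)/def2-SVP in the gas phase.

Now the question of sequence. The calculation finds that along the path N2-C3 lags behind C7-C4.

Finally go to the product end of the stretch and look at the same two distances again, now as ring bonds, and at the energy there: at 100% of the stretch of the path in which the bonds change the electronic energy at B3LYP-D3(BJ)/def2-SVP in the gas phase is 25.1 kcal/mol below the complex of the two partners, with C7-C4 at 1.54 Å (bond order 0.98), N2-C3 at 1.59 Å (0.89).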